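`C[Si](C)(C)[C@@H:4]1[C:6](=O)[CH:9]=[C:8]1OC(F)(F)F>>C[Si](C)(C)/[CH:4]=[C:8](/OC(F)(F)F)[CH:9]=[C:6]=O`

`COC[C:8]1=[CH:9][C:6](=O)[C@H:4]1[Si](C)(C)C>>COC/[C:8]([CH:9]=[C:6]=O)=[CH:4]/[Si](C)(C)C`

The two reactions drawn here belong to one class: read from left to right, each is an electrocyclic ring opening of a cyclobutenone to a vinylketene.

The single change between the two structures is the group on C8: the trifluoromethoxy member carries a trifluoromethoxy group there, bonded through its oxygen, and the methoxymethyl member carries a methoxymethyl group, bonded through its methylene carbon. Everything else is drawn alike. Each reactant is a four-membered carbon ring with one ketone carbonyl and one ring double bond. Round that ring, in both members: C4 is joined to C6, C6 carries the carbonyl oxygen and is joined to C9, C9 is double-bonded to C8, and C8 is joined to C4. C4 holds a hydrogen and a trimethylsilyl group; C9 holds a hydrogen. One bond breaks in each reaction, C6-C4, and that opens the ring. No bond forms between atoms that were apart. C9-C8 drops to a single bond, C8-C4 rises to a double bond, and C6-C9 rises to a double bond. The changed group stands on C8, a ring atom next to C4, one end of the breaking bond; C8 is itself no end of that bond and keeps its three neighbours. Each product is an open-chain vinylketene: C6 is the ketene carbon, double-bonded to oxygen and to C9, and C9 is joined to C8, which is double-bonded to C4, the carbon with the trimethylsilyl group.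

The barriers are given in electronic energy, in the gas phase; each structure is the one optimised at B3LYP-D3(BJ)/def2-SVP, whatever the level of its energy; which barrier is the lower is said only for gaps over 1.0 kcal/mol; for either member a barrier is the height above the reactant at its lowest located minimum.

At B3LYP/def2-SVP the calculation gives 20.6 kcal/mol for the trifluoromethoxy member and 22.6 kcal/mol for the methoxymethyl member: the two lie 2.0 kcal/mol apart, and the trifluoromethoxy member has the lower barrier.

For the trifluoromethoxy member the barrier at B3LYP-D3(BJ)/def2-SVP is 19.7 kcal/mol, for the methoxymethyl member it is 21.7 kcal/mol; the gap is 2.0 kcal/mol, and the lower barrier is the trifluoromethoxy member's.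

With the change of level the trifluoromethoxy member's barrier moves by -0.9 kcal/mol and the methoxymethyl member's by -0.9 kcal/mol: taken as the methoxymethyl member's barrier less the trifluoromethoxy member's, the gap is +2.0 kcal/mol before the change and after, the same to the tenth.

Among 350 counted pairs that 307 reactions of the class form, a barrier's move has a median size of 0.6 kcal/mol, a gap's move one of 0.3 kcal/mol, and eight of ten gaps move by no more than 0.7 kcal/mol; 221 of the pairs have a gap that is called at B3LYP/def2-SVP: at B3LYP-D3(BJ)/def2-SVP the order is kept in 211 of these, turned round in none and too close to call in 10; this pair is one of those counted.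

With a further pair of the class in view, the estimate of the gap at B3LYP-D3(BJ)/def2-SVP is the gap at B3LYP/def2-SVP, to within 0.7 kcal/mol in eight cases of ten; against a gap's 0.3 kcal/mol, a barrier's own median move is 0.6 kcal/mol: twice as much or more; these numbers are on the change of level alone, not on how true either level is.

With 0.0 kcal/mol, the move of this pair's gap lies within the allowance of 0.7 kcal/mol; the trifluoromethoxy member has the lower barrier at B3LYP/def2-SVP and at B3LYP-D3(BJ)/def2-SVP alike: the order holds.

How often such an estimate holds was counted on some computed cases of the class; for further cases it may hold less often.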